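A forecaster looking at this step had the drawn structures, the list of bonds that change, the level and the medium, and it had no number of the calculation: no energy, no distance, no bond order. The reactant `C[C@@H:1]1[CH:2]=[CH:4][CH2:9][S:6]1(=O)=O` is a five-membered ring with a sulfone group. The sulfone sulfur S6 is bonded to C1, which bears a methyl group, and to C9, a methylene carbon; C2 and C4 share the double bond of the ring. The list of bonds says that C1-S6 and C9-S6 break. In the drawn products C1-C2 rises to a double bond, C4-C9 rises to a double bond and C2-C4 drops to a single bond. The ring thus gives the diene `C=C/C=C\C` and sulfur dioxide, `O=S=O`.

The forecaster pictured a retro-cheletropic extrusion, with both carbon-sulfur bonds breaking in one concerted motion. The forecaster argued that the sulfone group would make an excellent leaving unit, since the departing fragment would be a stable closed-shell molecule. That should ease the barrier. Against this, the forecaster reasoned that bond breaking would dominate and that little bond making would compensate. The methyl group on C1 was thought to lower the barrier slightly relative to the parent ring. The forecaster inferred a figure for the free-energy barrier from these points.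

The same methyl group also entered the forecast of the geometry. The forecaster reasoned that it would help C1 bear partial radical or cationic character as the bond to sulfur lengthened. C1-S6 should then be the more advanced bond at the transition state, and C9-S6 at its unsubstituted carbon should lag somewhat. The forecaster expected the two stretches to be tied to each other by developing allylic delocalization over C1, C2, C4 and C9. Both carbon-sulfur distances should be clearly stretched, with C1-S6 the longer of the two. The transition state should be close to neither the reactant nor the separated fragments, and the forecaster concluded that it would be central.

How high is the step? Barriers are counted from the minimum at the reactant end of the path; unless something else is named they are given in free energy (harmonic, 1 atm), in the gas phase, at M06-2X/def2-TZVP//B3LYP-D3(BJ)/def2-SVP. For this ring opening the calculation gives a barrier of 32.2 kcal/mol in free energy (harmonic, 1 atm) above the minimum at the reactant end of the path at M06-2X/def2-TZVP//B3LYP-D3(BJ)/def2-SVP in the gas phase. The blind forecast of 34.0 kcal/mol for the barrier in free energy (harmonic, 1 atm) above the minimum at the reactant end of the path at M06-2X/def2-TZVP//B3LYP-D3(BJ)/def2-SVP in the gas phase came out 1.8 kcal/mol too high, which counts as a hit. The step as a whole carries a reaction energy of 8.1 kcal/mol in free energy (harmonic, 1 atm) between the minima at the two ends of the path at M06-2X/def2-TZVP//B3LYP-D3(BJ)/def2-SVP in the gas phase.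

The geometry comes next. The saddle point is characterised by a single imaginary frequency of 355i cm-1. C1-S6 makes up 49% of the stretching of the two breaking bonds in the imaginary mode, and C9-S6 makes up 51% of the stretching of the two breaking bonds in the imaginary mode. At the bond to the methyl-bearing carbon, the optimised structures give C1-S6 measuring 1.86 Å at the reactant end of the path and C1-S6 measuring 2.36 Å at the transition state. The forecast of 2.45 Å for C1-S6 came out 0.09 Å too long, which counts as a hit. On the methylene side stand C9-S6 measuring 1.84 Å at the reactant end of the path and C9-S6 measuring 2.34 Å at the transition state. The forecast of 2.30 Å for C9-S6 came out 0.04 Å too short, which counts as a hit. Placed next to each other, C1-S6 at the transition state, 2.36 Å, and C9-S6, 2.34 Å, are about the same.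

Distances are one measure of the bonds, and electron counts are another. The bond orders are of Wiberg's kind, in the IAO basis and the charges are IAO charges, at B3LYP-D3(BJ)/def2-SVP. In these terms the saddle point has a C1-S6 bond order of 0.32 at the transition state and a C9-S6 bond order of 0.34. The carbon frame of the forming diene shows a C1-C2 bond order of 1.35, a C4-C9 bond order of 1.39 and a C2-C4 bond order of 1.50. For the sulfur there are a charge of 1.89 e on S6 at the reactant end of the path and a charge of 1.49 e on S6 at the transition state. For the methyl-bearing carbon the pair is a charge of -0.28 e on C1 at the reactant end of the path and a charge of -0.15 e on C1 at the transition state. For the methylene carbon it is a charge of -0.44 e on C9 at the reactant end of the path and a charge of -0.33 e on C9 at the transition state.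

What remains is the timing of the bond changes. Along the path the bonds change in one stage, and along the path C1-S6 and C9-S6 change together. The pair of breaking bonds shows a synchronicity of 0.97 at the transition state. C1-S6 has made 59% of its change in bond order at the transition state, and C9-S6 has made 55% of its change in bond order. C1-S6 and C9-S6 are about equally far along at the transition state. On average the two breaking bonds stand at 57% of their change in bond order at the transition state. As for where the saddle point lies along the path, the blind forecast that the transition state would be central holds: the transition state is central.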